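`C=[C:4]=[C:3](C)[CH:8](N)[CH:5]=O`

Four atoms carry all the change in this step: at the saddle point C3, C4, C5 and C8 form a ring of four atoms. In the reactant `C=[C:4]=[C:3](C)[CH:8](N)[CH:5]=O` the formyl carbon C5 is bonded to C8, the carbon that also bears the amino group. C8 is bonded to C3, which carries the methyl group, and C3 is doubly bonded to the central allene carbon C4.

What has to happen to reach `C=[C:4]([CH:5]=O)/[C:3](C)=[CH:8]\N`? The formyl group leaves one end of the three-carbon chain and arrives at the other end. C5-C8 breaks, and C4-C5 forms. In the same step C4-C3 drops to a single bond, and C3-C8 rises to a double bond. The terminal methylene group stays doubly bonded to C4 throughout, and the carbonyl group travels unchanged.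

How high is the saddle point above the reactant, and how does that number depend on the level at which it is evaluated? A convention comes before any energy: the level is B3LYP-D3(BJ)/def2-SVP in the gas phase and the energies are given in electronic energy, unless something else is named; a barrier is counted from the minimum at the reactant end of the path. All other levels are single points on the structures optimised there.

What does each level give for the barrier? In the calculation, with the saddle point and the minima on both sides kept as optimised at B3LYP-D3(BJ)/def2-SVP, the barrier in electronic energy above the minimum at the reactant end of the path in the gas phase comes to 47.8 kcal/mol at B3LYP-D3(BJ)/def2-SVP, 48.4 kcal/mol at B3LYP/def2-SVP, 51.5 kcal/mol at M06-2X/def2-TZVP and 53.1 kcal/mol at ωB97M-V/def2-TZVP.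

What do the same levels say of the reaction energy? On the geometry's own level the step has a -22.4 kcal/mol reaction energy in electronic energy between the minima at the two ends of the path at B3LYP-D3(BJ)/def2-SVP in the gas phase. With the dispersion term left out comes a -21.8 kcal/mol reaction energy in electronic energy between the minima at the two ends of the path at B3LYP/def2-SVP//B3LYP-D3(BJ)/def2-SVP in the gas phase. The third level yields a -18.4 kcal/mol reaction energy in electronic energy between the minima at the two ends of the path at M06-2X/def2-TZVP//B3LYP-D3(BJ)/def2-SVP in the gas phase. The fourth level yields a -18.2 kcal/mol reaction energy in electronic energy between the minima at the two ends of the path at ωB97M-V/def2-TZVP//B3LYP-D3(BJ)/def2-SVP in the gas phase.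

What part of the barrier belongs to the dispersion term? Here, at B3LYP-D3(BJ)/def2-SVP, in electronic energy, the D3(BJ) dispersion term moves the barrier, counted from the minimum at the reactant end of the path, by 0.6 kcal/mol, which counts as about the same.

How do the two remaining levels stand against the level of the geometry? For the barrier, going from B3LYP-D3(BJ)/def2-SVP to M06-2X/def2-TZVP//B3LYP-D3(BJ)/def2-SVP, in electronic energy in the gas phase, raises the barrier, counted from the minimum at the reactant end of the path, by 3.6 kcal/mol. Likewise, going from B3LYP-D3(BJ)/def2-SVP to ωB97M-V/def2-TZVP//B3LYP-D3(BJ)/def2-SVP, in electronic energy in the gas phase, raises the barrier, counted from the minimum at the reactant end of the path, by 5.3 kcal/mol.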